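`N#CC[C@H:6]1[CH2:8][C:2](=O)[CH2:4]1`

Two bonds of the ring have to break, C8-C6 and C4-C2; in the same step, C8-C2 rises to a double bond and C6-C4 rises to a double bond. No bond forms between atoms that are unbonded in the reactant. The whole change, with labels on the reacting atoms, is `N#CC[C@H:6]1[CH2:8][C:2](=O)[CH2:4]1>>N#CC[CH:6]=[CH2:4].O=[C:2]=[CH2:8]`.

The reactant, `N#CCC1CC(=O)C1`, is a ketone whose carbonyl carbon belongs to a ring of four carbon atoms, and it carries one side chain, a cyanomethyl group. Its labelled form, `N#CC[C@H:6]1[CH2:8][C:2](=O)[CH2:4]1`, places the atoms. C2 is the carbonyl carbon and carries the oxygen atom of the ketone, which has no label. C8 and C4 are the two ring methylene carbons, each bonded to C2. C6 is the ring atom with no bond to C2; it is bonded to C8 and to C4, and it carries one hydrogen and the cyanomethyl group. The cyano group stands at the end of that side chain, one methylene link away from C6.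

One reactant gives two open-chain products, and no hydrogen moves. The ring carbons divide into pairs, C2 with C8 and C6 with C4. The ketene `[CH2:8]=[C:2]=O` is made of C2, its oxygen, and C8 with its two hydrogens; the carbonyl oxygen stays on C2, and C8 ends as the methylene end of the ketene. The alkene `[CH2:4]=[CH:6]CC#N` is made of C6 and C4. C4 ends as its terminal methylene end, and C6 is the inner alkene carbon, still bearing its hydrogen and the cyanomethyl group. The cyano group thus ends in the alkene, and the ketene carries no substituent.

This reaction's class has a card, which rests on 32 reactions of our own computing; each is, as drawn, a [2+2] cycloreversion of a cyclobutanone to a ketene and an alkene, and has a path that joins its two ends; all of them start from a 2-substituted cyclobutanone or a 3-substituted cyclobutanone. The level is ωB97M-V/def2-TZVP//B3LYP-D3(BJ)/def2-SVP in the gas phase, the energies are electronic, and a barrier counts from the minimum at the reactant end of the path. The card's median barrier is 55.2 kcal/mol, and eight of ten of its barriers lie between 49.3 kcal/mol and 58.6 kcal/mol. Tried on its own members, each left out in turn, the median of the others misses the calculated barrier by 3.6 kcal/mol on the mean; 41% of these estimates lie within two kcal/mol. The card's estimate for this reaction, made without it, comes to 55.1 kcal/mol. Computed for this reaction itself, the barrier is 58.6 kcal/mol. Among the card's barriers this one lies at the upper edge of the span that holds eight of ten. The estimate came out 3.5 kcal/mol too low, a miss about as large as the card's mean error of 3.6 kcal/mol. At the saddle point, for C8-C6 eight of ten of the card's reactions have 2.46 Å to 2.65 Å, the card estimates 2.58 Å, and the calculation gives 2.55 Å; for C4-C2 eight of ten of the card's reactions have 1.68 Å to 1.81 Å, the card estimates 1.73 Å, and the calculation gives 1.75 Å. The saddle point is central, judged by how far the bond changes have come.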